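Take the forecaster's seat for a moment. It could see the structures, the bonds that change, the level and the medium, and you get the same view. What it could not see was any number from the calculation. Here is the step as drawn: `N#C[C:7]1=[C:6](c2ccoc2)[C@@H:4]2O[C@H:8]1[CH:9]=[CH:3]2>>N#C[C:7]#[C:6]c1ccoc1.o1[cH:4][cH:3][cH:9][cH:8]1`. The step drawn here, read from left to right, is a retro-Diels-Alder loss of an alkyne from a 7-oxanorbornadiene to a furan.

What can you read off that drawing? C4 and C8 both carry the bridging oxygen. C6 bears the furyl group and C7 bears the cyano group. C3 and C9 share a double bond. The two bonds that break are C4-C6 and C8-C7. C4, C3, C9 and C8 end up with the oxygen in the furan ring on the right. C7-C6 rises to a triple bond.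

How high should such a climb be? The forecaster reasoned that regaining the furan ring would pull the step along. It thought that relief of the bicyclic skeleton should help as well, and it concluded that both effects would keep the barrier down.

And the two breaking bonds? The forecaster reasoned that they should lengthen unequally. It expected the cyano group on C7 to stabilise any charge or radical character there. C6 should keep the stronger bonding interaction with C4. The forecaster concluded that C8-C7 would be the longer bond at the saddle point and that C4-C6 would trail it.

Where on the path should the saddle point lie? The forecaster pictured both bonds stretched but still partly bonded. It expected the saddle point roughly midway along the fragmentation, a central transition state.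

Now to the calculation. What follows is electronic energy at M06-2X/def2-TZVP on geometries from B3LYP-D3(BJ)/def2-SVP in the gas phase wherever nothing else is named, with each barrier counted from the reactant at its lowest located minimum. How high is the climb? With the saddle point and the minima on both sides kept as optimised at B3LYP-D3(BJ)/def2-SVP, the barrier in electronic energy above the reactant at its lowest located minimum in the gas phase comes to 34.4 kcal/mol at B3LYP-D3(BJ)/def2-SVP, 35.0 kcal/mol at B3LYP/6-31G(d), 41.4 kcal/mol at ωB97X-D/6-311+G(d,p), 41.7 kcal/mol at ωB97X-D/def2-SVP and 37.2 kcal/mol at M06-2X/def2-TZVP. The blind forecast of 29.0 kcal/mol for the barrier in electronic energy above the reactant at its lowest located minimum at M06-2X/def2-TZVP//B3LYP-D3(BJ)/def2-SVP in the gas phase was 8.2 kcal/mol too low.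

Does the continuum medium move that barrier? Going from the gas phase to the SMD (solvation model based on density) continuum model of toluene at B3LYP-D3(BJ)/def2-SVP, in electronic energy, moves the barrier, counted from the reactant at its lowest located minimum, by 0.2 kcal/mol, which counts as about the same. Next, going from the gas phase to the SMD (solvation model based on density) continuum model of acetonitrile at B3LYP-D3(BJ)/def2-SVP, in electronic energy, moves the barrier, counted from the reactant at its lowest located minimum, by 0.0 kcal/mol, which counts as about the same. For the whole step, the calculation has a reaction energy in electronic energy between the separate, relaxed molecules of the two sides at M06-2X/def2-TZVP//B3LYP-D3(BJ)/def2-SVP in the gas phase that comes to 13.7 kcal/mol.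

Now the geometry. The optimised saddle point carries a single imaginary frequency of 458i cm-1. Start from the reactant, which has C4-C6 at 1.56 Å at the reactant end of the path and C8-C7 at 1.56 Å. Move on to the saddle point, where the computed structure has C4-C6 at 2.06 Å at the transition state. The forecast of 2.12 Å for C4-C6 was 0.06 Å too long, which counts as a hit. The other breaking bond comes in with C8-C7 at 2.25 Å. The forecast of 2.32 Å for C8-C7 was 0.07 Å too long, which counts as a hit. C8-C7 at the transition state, 2.25 Å, is longer than C4-C6, 2.06 Å.

Lengths give one view of the saddle point. How much bonding is left? Bond orders are Wiberg bond orders in the IAO basis and charges are IAO charges, at B3LYP-D3(BJ)/def2-SVP. The bond order of C4-C6 at the transition state, 0.44, is larger than that of C8-C7, 0.32. Around the ring that becomes the furan, the saddle point has a C4-C3 bond order of 1.28 at the transition state, a C9-C8 bond order of 1.32 and a C3-C9 bond order of 1.55. The bond that ends up triple stands with a C7-C6 bond order of 2.13.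

How does the motion at the saddle point share out? Of the stretching of the two breaking bonds in the imaginary mode, C4-C6 makes up 59%. And how far have the bonds come? C4-C6 stands at 54% of its change in bond order at the transition state, and C8-C7 stands at 66% of its change in bond order. On average the two breaking bonds stand at 60% of their change in bond order, with a synchronicity of 0.90 at the transition state. Along the path the bonds change in one stage. The blind forecast that the transition state would be central holds: the transition state is central.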